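`C[C:2](=O)[O:9]/[CH:8]=[C:3](/c1ccncc1)[C:4](C)=[O:5]`

O5-C2 has to form and O9-C2 has to break: the acetyl carbon C2 leaves O9 and ends up on O5. In the same step the chain between the two oxygens reorganises its bonds: C8-O9 rises to a double bond, C4-C3 rises to a double bond, O5-C4 drops to a single bond, and C3-C8 drops to a single bond. The whole change as drawn is `C[C:2](=O)[O:9]/[CH:8]=[C:3](/c1ccncc1)[C:4](C)=[O:5]>>C[C:2](=O)[O:5]/[C:4](C)=[C:3](/c1ccncc1)[CH:8]=[O:9]`.

The starting material is `C[C:2](=O)[O:9]/[CH:8]=[C:3](\[C:4](C)=[O:5])c1ccncc1`. Going through it atom by atom: C2 is the carbonyl carbon of an acetate, carrying a methyl group and its own carbonyl oxygen, which has no label, and it is bound to O9. O9 is the ester oxygen of an enol and is bound to C8. C8 carries one hydrogen and is double-bonded to C3. C3 has two further substituents: a pyridine ring, joined through the ring carbon para to the ring nitrogen, and C4. C4 is a ketone carbon, with a methyl group and a double bond to O5. The molecule is therefore an enol acetate at one end and a methyl ketone at the other, with the pyridine ring on the central carbon.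

The product is `C[C:2](=O)[O:5]/[C:4](C)=[C:3](\[CH:8]=[O:9])c1ccncc1`, an isomer of the starting material. C8 is now an aldehyde carbon, still with its one hydrogen, and O9 is its carbonyl oxygen. C4 keeps its methyl group and now bears O5, which carries the acetyl group. C3 keeps the pyridine ring and is double-bonded to C4. The enol ester and the free carbonyl have traded ends: the ester now sits on the carbon with the methyl group, and the free carbonyl is an aldehyde.

As drawn, this reaction is a 1,5-shift of an acyl group between the two oxygens of an enol ester of a 1,3-dicarbonyl compound; a card of that class is counted over 35 such reactions that we have computed ourselves, each with a path that joins its two ends; all of them start from an enol formate, acetate or other ester formed at the acetyl group of a 1,3-diketone, or an enol acetate formed at the formyl group of a 3-oxoaldehyde, and have 14 to 23 non-hydrogen atoms in all; the card was counted without this reaction, of which the same holds. The level is ωB97M-V/def2-TZVP//B3LYP-D3(BJ)/def2-SVP in the gas phase, the energies are electronic, and a barrier counts from the minimum at the reactant end of the path. The card's barriers have a median of 14.5 kcal/mol, which is the card's estimate for this reaction; eight of ten lie between 12.4 kcal/mol and 16.6 kcal/mol. The card's test on itself: each member is left out in turn and given the median of the others; the mean absolute error is 1.1 kcal/mol, and 77% of the estimates lie within two kcal/mol. Computed for this reaction itself, the barrier is 15.0 kcal/mol. This barrier lies inside the span in which eight of ten of the card's barriers lie. The estimate missed by 0.5 kcal/mol, too low; that is smaller than the card's mean error of 1.1 kcal/mol. At the saddle point, O5-C2 measures 1.67 Å to 1.78 Å in eight of ten of the card's reactions; the estimate, their median, is 1.75 Å, the calculated length 1.75 Å, 0.00 Å apart; O9-C2 measures 1.68 Å to 1.80 Å in eight of ten of the card's reactions; the estimate, their median, is 1.76 Å, the calculated length 1.77 Å, 0.01 Å apart. By how far its bonds have changed, this is a central transition state.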